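Look with me at the one thing the forecaster had to go on: `COC(=O)[c:4]1[n:2][n:6][n:8](C(C)C)[n:5]1>>COC(=O)[C:4]#[N+:5][N-:8]C(C)C.[N:2]#[N:6]`. At first sight the forecaster thought that this ring should be hard to open. The step drawn here, read from left to right, is a loss of dinitrogen from a 2,5-disubstituted tetrazole to a nitrile imine.

Read the drawing along with it. The ring has five atoms: C4, N2, N6, N8 and N5. C4 bears the ester group and N8 bears the isopropyl group. What has to go? C4-N2 breaks and N8-N6 breaks, N2 and N6 leave as dinitrogen, and C4, N5 and N8 stay joined in an open chain.

So how high is the climb? The forecaster reasoned that the open chain was a charge-separated species of high energy, and it concluded that the step should be uphill with a barrier to match. Do the substituents matter? The forecaster argued that the ester group would help a little by drawing electron density out of the ring and weakening C4-N2. It mistakenly assumed that the isopropyl group, which is in fact a weak electron donor, would support the negative charge building on N8. On that reasoning, both effects should bring the barrier somewhat below that of a bare ring.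

And the saddle point? An uphill step should place the transition state on the product side, with both breaking bonds stretched. The forecaster concluded that this transition state would be late. It reasoned that C4-N2 should stretch past N8-N6, since C4 carried the ester and this carbon-nitrogen bond was mistakenly judged the weaker one, though in such a ring the nitrogen-nitrogen bond is the weaker of the two.

Now you can turn to the calculation. Before we talk energies, note that energies are given in electronic energy at ωB97M-V/def2-TZVP//B3LYP-D3(BJ)/def2-SVP in the gas phase, unless something else is named, and a barrier is counted from the minimum at the reactant end of the path. How does the whole step balance? The calculation arrives at a reaction energy in electronic energy between the minima at the two ends of the path at ωB97M-V/def2-TZVP//B3LYP-D3(BJ)/def2-SVP in the gas phase that comes to 22.4 kcal/mol. How high is the pass itself? For the climb you get a barrier in electronic energy above the minimum at the reactant end of the path at ωB97M-V/def2-TZVP//B3LYP-D3(BJ)/def2-SVP in the gas phase that comes to 49.8 kcal/mol. The blind forecast of 41.0 kcal/mol for the barrier in electronic energy above the minimum at the reactant end of the path at ωB97M-V/def2-TZVP//B3LYP-D3(BJ)/def2-SVP in the gas phase lies 8.8 kcal/mol under the calculated value.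

Next comes the geometry. Follow the carbon-nitrogen bond along the path, and the optimised structures give you a C4-N2 distance of 1.36 Å at the reactant end of the path and a C4-N2 distance of 1.81 Å at the transition state. The forecast of 2.20 Å for C4-N2 is 0.39 Å longer than the calculated value. For the nitrogen-nitrogen bond you find an N8-N6 distance of 1.33 Å at the reactant end of the path and an N8-N6 distance of 2.32 Å at the transition state. The forecast of 2.00 Å for N8-N6 is 0.32 Å shorter than the calculated value.

What do the electrons do meanwhile? You need a scale for that, and here by bond order is meant the Wiberg bond order in the IAO basis, by charge the IAO charge, at B3LYP-D3(BJ)/def2-SVP. Take the two breaking bonds: the bond order of C4-N2 at the transition state, 0.48, is larger than that of N8-N6, 0.23. Around them, the saddle point carries a bond order of 1.77 for C4-N5 at the transition state, a bond order of 2.63 for N6-N2 and a bond order of 1.56 for N5-N8. Now look at the departing pair of atoms. One of them shows a charge of -0.18 e on N2 at the reactant end of the path and a charge of 0.00 e on N2 at the transition state. Its partner shows a charge of -0.10 e on N6 at the reactant end of the path and a charge of -0.02 e on N6 at the transition state.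

What does the path look like as a whole? The path runs in two stages through a single transition state, with no minimum between them. As for the sequence, along the path C4-N2 lags behind N8-N6. In numbers, the calculation assigns the step a synchronicity of 0.88 at the transition state. How far have the bonds come? C4-N2 has covered 65% of the way to its product bond order at the transition state, and N8-N6 has covered 82% of the way to its product bond order. Put on one scale, the two breaking bonds have made 74% of their change in bond order on average. The blind forecast that the transition state would be late holds: the transition state is late.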